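For the step `[N+](c1cccc(-c2nc3c(c(=O)[nH]2)n(nc3CCC)C)[c:5]1[O-:3])([O-])=O.[CH3:9][Br:1]>>c12n(C)nc(c1nc([nH]c2=O)-c1[c:5]([O:3][CH3:9])c([N+]([O-])=O)ccc1)CCC.[Br-:1]`, how high does the barrier lie, and how long are O3-C9 and C9-Br1 in the transition state?

The forecaster saw only the structures, the bonds that change, the level, the medium and the question; it saw no number of the calculation. In the structures, O3 is the negatively charged oxygen bonded to ring carbon C5, and C9 is the methyl carbon bonded to Br1. O3-C9 forms and C9-Br1 breaks. The change drawn is a substitution of halide by an aryloxide.

The forecaster pictured one step, with O3 attacking C9 from the back as bromide leaves. It assumed that the methyl group would be held between oxygen and bromine. The forecaster reasoned that O3 was a weak nucleophile for an oxyanion. It thought the charge was spread into the ring and onto the ortho nitro group. It argued that the N-H of the fused ring could sit close to O3 and would have to loosen that contact as O3 turned toward C9. It reasoned that some twisting of the aryl groups might also be needed. It expected these effects to raise the barrier above that of a simple phenoxide. The forecaster judged the step close to thermoneutral. It concluded that the transition state should be roughly central, with both bonds partly made or broken.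

A neural network potential named OrbMol v2 produced both energies and geometries. Energies are gas-phase electronic energy, measured from the complex of both partners, save where noted.

For the height of this step, the calculation returns a barrier that comes to 24.5 kcal/mol. The blind forecast of 21.0 kcal/mol for the barrier came out 3.5 kcal/mol too low. The barrier rests on a single starting conformer.

Now the geometry. Wiberg bond orders and charges are those of GFN2-xTB. The computed structure shows an angle O3-C9-Br1 of 179° in the transition structure. For the breaking bond, the calculation yields a C9-Br1 distance of 1.95 Å at the start of the path and C9-Br1 at 2.56 Å at the saddle. The forecast of 2.38 Å for C9-Br1 was 0.18 Å too short. The computed bonding of that pair of atoms amounts to a bond order of 0.43 for C9-Br1.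

Turning to the oxygen, the product has an O3-C9 length of 1.46 Å at the path's end. The saddle point carries a bond order of 0.45 for O3-C9 at the saddle point and a bond order of 1.26 for C5-O3. Its geometry has O3-C9 at 1.86 Å at the saddle point. The forecast of 1.97 Å for O3-C9 was 0.11 Å too long. The potential imitates ωB97M-V with def2-TZVPD.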